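Which bonds are made and broken in `CS[C:4](=O)[O:6]/[CH:2]=[CH:7]\[CH:3]=[N:9]\C>>CS[C:4](=O)[N:9](C)/[CH:3]=[CH:7]\[CH:2]=[O:6]`, and how high is the barrier of this step? As drawn, from left to right, this step is a 1,5-shift of an acyl group from oxygen to nitrogen.

N9-C4 has to be made and O6-C4 has to be broken; these are the one new bond and the one lost bond, and the remaining four changes are changes of bond order. The reactant `C/[N:9]=[CH:3]/[CH:7]=[CH:2]\[O:6][C:4](=O)SC` is built on an open chain of five atoms: O6, C2, C7, C3 and N9, in that order. At one end of the chain, O6 carries the acyl group, whose carbon C4 also bears a carbonyl oxygen and a sulfur atom with a methyl group on it. At the other end stands an imine: N9 bears a methyl group and is doubly bonded to C3. C2, C7 and C3 each bear one hydrogen, and C7-C2 is a double bond with O6 and C3 cis across it. The path from C4 to N9 runs through O6, C2, C7 and C3. Neither structure has a formal charge on any atom.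

At C4 the carbonyl oxygen and the sulfur stay attached, and the one neighbour exchanged is O6 for N9. Along the chain, N9-C3 drops to a single bond, C3-C7 rises to a double bond, C7-C2 drops to a single bond, and C2-O6 rises to a double bond. In the product `CS[C:4](=O)[N:9](C)/[CH:3]=[CH:7]\[CH:2]=[O:6]`, N9 now bears three carbons, namely C4, C3 and its methyl group, and C4 belongs to a thiocarbamate group. C2 is now an aldehyde carbon with O6 as its carbonyl oxygen, and N9 and C2 stand cis across the new double bond C3-C7.

Counted from the reactant at its lowest located minimum; in this class one molecule passes through the saddle point; all at B3LYP-D3(BJ)/def2-SVP, geometries and harmonic frequencies too, as an ideal gas at 298.15 K and 1 atm. From electronic to Gibbs free energy a barrier adds three changes: zero-point energy, thermal enthalpy, and entropy times minus the temperature. 12.0 kcal/mol in electronic energy, 13.6 kcal/mol in free energy: a correction of +1.6 kcal/mol. One molecule keeps its translation and nearly all its rotation: the entropy term alone comes to +2.5 kcal/mol. 96 reactions counted for the class: a median correction of +2.0 kcal/mol, four in five between +1.2 kcal/mol and +2.5 kcal/mol; here it lies inside that range. For a further reaction of the class: its electronic barrier plus 2.0 kcal/mol, margin 0.8 kcal/mol: enough in at least four of five counted reactions. This reaction's own sum, 14.0 kcal/mol, misses the computed 13.6 kcal/mol by 0.4 kcal/mol: inside the margin.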